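`O=C[C:3]1=[C:8](c2ccccc2)[C@@H:1]2CC[C@H:7]1[C:4]2=[O:2]>>O=C[C:3]1=[CH:7]CC[CH:1]=[C:8]1c1ccccc1.[C-:4]#[O+:2]`

`FC(F)(F)[C:3]1=[C:8](c2ccccc2)[C@@H:1]2CC[C@H:7]1[C:4]2=[O:2]>>[O+:2]#[C-:4].FC(F)(F)[C:3]1=[CH:7]CC[CH:1]=[C:8]1c1ccccc1`

Taken from left to right as drawn, the one reaction is a cheletropic loss of carbon monoxide from a cyclic ketone to a diene and so is the other.

The formyl member and the trifluoromethyl member share one frame on the left-hand side: a bicyclic ketone with a six-membered carbon ring, made up of C1, C8, C3, C7 and two methylene carbons. The carbonyl carbon C4, which bears O2, spans this ring between C1 and C7, and C8 carries a phenyl ring. The right-hand side of each reaction holds two separate molecules: carbon monoxide, made up of C4 and O2, and a six-membered carbon ring with two carbon-carbon double bonds. C1-C4 and C7-C4 are gone on the right-hand side, so C4 has no bond to the ring. C1-C8 rises to a double bond, as does C3-C7, and C8-C3 drops to a single bond. C4-O2, a double bond in the ketone, is drawn as a triple bond in carbon monoxide, with a formal negative charge on C4 and a formal positive charge on O2. The one group that is changed stands on C3: a formyl group in the formyl member, a trifluoromethyl group in the trifluoromethyl member. On the left-hand side, C3 is an atom of the double bond C8-C3 and stands next to C7, one of the two carbon atoms bonded to C4. On the right-hand side, the group stands on the same C3, which joins the double bond C3-C7 to the single bond C8-C3.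

A reaction energy is, for both members, the difference between the separate, relaxed molecules of the two sides, left-hand side subtracted from right-hand side; the four reaction energies are electronic energies, computed at B3LYP-D3(BJ)/def2-SVP; a difference of 1.0 kcal/mol or less is too close to call; above that, the lower reaction energy is the more negative or less positive one; the same structures, those optimised in the gas phase, are used in both media. In the gas phase the formyl member shows a reaction energy of 14.4 kcal/mol, the trifluoromethyl member one of 12.9 kcal/mol; the difference comes to 1.5 kcal/mol, and the lower value belongs to the trifluoromethyl member. The reaction energies in a conductor-like polarizable continuum model of acetonitrile are 16.6 kcal/mol (the formyl member) and 14.5 kcal/mol (the trifluoromethyl member): the trifluoromethyl member is lower in reaction energy by 2.1 kcal/mol. The difference, the trifluoromethyl member's reaction energy less the formyl member's, is what a formal exchange would cost or give: the trifluoromethyl member's reaction forwards together with the formyl member's backwards. The step from the gas phase to the conductor-like model of acetonitrile changes the reaction energy of the formyl member by +2.2 kcal/mol and that of the trifluoromethyl member by +1.6 kcal/mol; the difference reads -1.5 kcal/mol in the gas phase and -2.1 kcal/mol in the conductor-like model of acetonitrile and so changes by 0.6 kcal/mol. In this class, where 320 pairs of 264 reactions are counted, by size, reaction energies shift by 2.3 kcal/mol in the median and differences change by 0.4 kcal/mol; eight in ten differences change by no more than 0.9 kcal/mol; a lower member is named in the gas phase in 192 pairs; in the conductor-like model of acetonitrile that member stays lower in 175, gives way in none, and the call is too close in 17; that count includes this pair. Given a further pair from this class, the difference in the gas phase serves as the estimate in the conductor-like model of acetonitrile, to within 0.9 kcal/mol eight times out of ten; the lower member stays the lower in 175 of 192 pairs that can be ranked; single reaction energies are shifted at least twice as much, 2.3 kcal/mol against 0.4 kcal/mol in the median; the 0.9 kcal/mol reflects how the differences scatter, not how accurate the continuum model is. In this pair the difference changes by 0.6 kcal/mol, within the rule's 0.9 kcal/mol; in the gas phase as in the conductor-like model of acetonitrile, the lower reaction energy belongs to the trifluoromethyl member.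

How often such an estimate holds was counted on some computed cases of the class; for further cases it may hold less often.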